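At the reactant end of the path stands `[H]/N=[C:5](\C)[C:1](C)(C)[C-:9]=[NH2+:2]`. C1 is a quaternary carbon that carries two methyl groups, the imine carbon C5 and the carbon C9. C9 is drawn with a negative formal charge and a double bond to N2, which is drawn with a positive formal charge and bears two hydrogens. C5 holds a methyl group and a double bond to its own nitrogen, and it has no bond to C9. The product is `[H]/N=[C:5](\C)[C:9]([NH2:2])=[C:1](C)C`. There the imine carbon is attached to C9, N2 is an amino group on C9, and C1 keeps only its two methyl groups beside C9. Reading the two structures against each other gives the list of changes. C9-C5 forms. C5-C1 breaks. C9-N2 drops to a single bond. C9-C1 rises to a double bond. The whole imine group therefore moves from one carbon to its neighbour, and C1, C5 and C9 are the three atoms of the ring that the reacting atoms form in the transition state.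

Three questions are open. Where on the path does the transition state lie? How long are C9-C5 and C5-C1 there, and what bond orders do they have? How high is the barrier?

Two conventions are needed for what comes next: by bond order is meant the Wiberg bond order in the IAO basis, by charge the IAO charge. As for the energies, the level is B3LYP-D3(BJ)/def2-SVP in the gas phase and the energies are given in electronic energy, unless something else is named; a barrier is counted from the minimum at the reactant end of the path.

The place to look is the migrating carbon C5, held between C1 and C9. The calculation locates the top of the path precisely: the transition state lies at 47% of the stretch of the path in which the bonds change. The calculation gives the state of the three-membered ring at that place: 47% into the stretch of the path in which the bonds change, the electronic energy at B3LYP-D3(BJ)/def2-SVP in the gas phase stands at 27.3 kcal/mol above the minimum at the reactant end of the path; C9-C5 is 1.74 Å long (bond order 0.60), C5-C1 is 1.80 Å long (0.55). By the same measure of bond change, judged by how far the bond changes have come, the transition state is central. For the new bond the calculation finds that C9-C5 reaches half of its change at 42% of the stretch of the path in which the bonds change. For the old bond it finds that C5-C1 reaches half of its change at 53% of that stretch. On the course as a whole, the path runs in one stage.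

The height of the climb comes out of the calculation as a 27.3 kcal/mol barrier in electronic energy above the minimum at the reactant end of the path at B3LYP-D3(BJ)/def2-SVP in the gas phase. A single-point energy on the same geometries gives a 31.2 kcal/mol barrier in electronic energy above the minimum at the reactant end of the path at ωB97M-V/def2-TZVP//B3LYP-D3(BJ)/def2-SVP in the gas phase.

What remains is the product end, where the thing to inspect is the distance of C5 from its former partner C1 and from its new partner C9. According to the calculation, 99% into the stretch of the path in which the bonds change, the electronic energy at B3LYP-D3(BJ)/def2-SVP in the gas phase stands at 3.9 kcal/mol above the minimum at the reactant end of the path; C9-C5 is 1.51 Å long (bond order 1.01), C5-C1 is 2.21 Å long (0.10).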